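Bonds to make in `CC(=O)[N-:6][N+:9](C)=[CH2:7].CC(=O)N[CH:3]=[CH2:8]>>CC(=O)N[C@H:3]1[CH2:7][N:9](C)[N:6](C(C)=O)[CH2:8]1`: C7-C3 and N6-C8, both new. As drawn, from left to right, this step is a 1,3-dipolar cycloaddition of an azomethine imine to an alkene. The azomethine imine is `CC(=O)[N-:6][N+:9](C)=[CH2:7]`. Its C7 is a methylene carbon doubly bonded to N9; N9 carries a methyl group and the formal positive charge; N6, bonded to N9, carries an acetyl group and the formal negative charge. The alkene is `CC(=O)N[CH:3]=[CH2:8]`: C3 bears one hydrogen and the acetamido group, attached through its nitrogen, and C8 is the methylene end. The new bonds pair the carbon end of the dipole with the substituted alkene carbon, and the nitrogen end of the dipole with the methylene end of the alkene. C7-N9 drops to a single bond, and C3-C8 drops to a single bond. The transition state has the endo shape, with acetamido as the reference group. The product is `CC(=O)N[C@H:3]1[CH2:7][N:9](C)[N:6](C(C)=O)[CH2:8]1`, a five-membered ring with N6 and N9 adjacent and both nitrogens uncharged; C3 is now a stereocentre, set between C7 and C8 and bearing the acetamido group and one hydrogen. The two barriers are taken from the separated molecules; one level serves throughout, B3LYP-D3(BJ)/def2-SVP, for geometries and harmonic frequencies too; free energies are for ideal gases at 1 atm each, 298.15 K; in this class two molecules meet at the saddle point. A free energy of activation holds more than the electronic barrier: the changes in zero-point energy and thermal enthalpy, and the entropy change times minus the temperature. This step's barrier is 7.9 kcal/mol in electronic energy and 22.9 kcal/mol in free energy: a correction of +15.0 kcal/mol. Taken alone the entropy term amounts to +14.2 kcal/mol; joining two freely moving molecules into one unit at the saddle point trades translation and rotation for vibration. The class is counted over 101 steps: their median correction is +14.6 kcal/mol, and four in five of them fall between +13.8 kcal/mol and +15.4 kcal/mol; the step told here lies inside that range. A margin of 0.8 kcal/mol around the electronic barrier plus 14.6 kcal/mol took in at least four in five of these steps: keep it for a further step. Tried on this step: 7.9 kcal/mol and 14.6 kcal/mol add up to 22.5 kcal/mol; the calculation gives 22.9 kcal/mol: 0.4 kcal/mol off, inside the margin.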